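The bonds to be made in `O=C/[C:7](=[CH:6]\COC[CH:9]=[CH2:1])[CH:5]=[CH2:3]>>O=C[C:7]1=[CH:5][CH2:3][CH2:1][C@H:9]2COC[C@H:6]21` are C6-C9 and C3-C1. C6-C7, C5-C3 and C9-C1 each drop to a single bond, and C7-C5 rises to a double bond. As drawn, from left to right, this step is an intramolecular Diels-Alder reaction.

In the reactant, C5 is doubly bonded to C3 and C7 is doubly bonded to C6, while a single bond joins C5 to C7. C7 also carries a formyl group. C6 bears a methylene group, which is linked through an ether oxygen to a second methylene group, and that group is attached to C9. C9 is doubly bonded to the terminal carbon C1. Both reacting partners therefore belong to one molecule, and three atoms, carbon, oxygen and carbon, link C6 to C9.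

The product as drawn is bicyclic. One ring is a six-membered carbocycle, and the other is a five-membered ring containing the oxygen. The two rings share one carbon-carbon bond, C6-C9. Within the carbocycle, C7 and C5 are the doubly bonded pair, and the formyl group remains on C7. The drawing also gives defined stereocentres at C9 and C6.

For the path that connects these structures, the level is B3LYP-D3(BJ)/def2-SVP in the gas phase, the energies are given in electronic energy and a barrier is counted from the minimum at the reactant end of the path, unless something else is named. Throughout, the bond orders are of Wiberg's kind, in the IAO basis. The atom pairs to look at are C6 with C9 and C3 with C1. 26% of the way along the stretch of the path in which the bonds change, the electronic energy at B3LYP-D3(BJ)/def2-SVP in the gas phase lies 12.6 kcal/mol above the minimum at the reactant end of the path; C6-C9 measures 2.45 Å (bond order 0.12), C3-C1 measures 2.60 Å (0.11).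

Where does the transition state lie? 49% of the stretch of the path in which the bonds change lies before the transition state. How high is that saddle point? The calculation puts the climb at a barrier of 16.7 kcal/mol at B3LYP-D3(BJ)/def2-SVP in the gas phase, in electronic energy, above the minimum at the reactant end of the path. Beside it stands a barrier of 20.8 kcal/mol at ωB97M-V/def2-TZVP//B3LYP-D3(BJ)/def2-SVP in the gas phase, in electronic energy, above the minimum at the reactant end of the path. How far have the two forming bonds come at the transition state? The two forming bonds have made 34% of their change in bond order at the transition state, on average: by that measure (under 40% early, over 60% late) it is early; where it lies on the way, in per cent of the stretch, is another measure. The path has a single stage. The ring fusion at the saddle point is cis.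

On the product side of the saddle point, C6-C9 and C3-C1 remain the bonds to look at. 76% of the way along the stretch of the path in which the bonds change, the electronic energy at B3LYP-D3(BJ)/def2-SVP in the gas phase lies 2.1 kcal/mol above the minimum at the reactant end of the path; C6-C9 measures 1.90 Å (bond order 0.75), C3-C1 measures 2.00 Å (0.76). From the point at 76% of that stretch the energy has 38.2 kcal/mol yet to fall to the minimum at the product end of the path. The step has a reaction energy of -36.1 kcal/mol at B3LYP-D3(BJ)/def2-SVP in the gas phase, in electronic energy, between the minima at the two ends of the path.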